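How far along its path does the saddle point of this step lie, and does the step go with its class?

The ring of atoms in which the bonds change can be read from the reaction as drawn: `C[C:3](=[CH2:4])[C:7](C)=[O:5].C1C[CH:6]=[CH:1]1>>C[C:3]1=[C:7](C)[O:5][C@@H:6]2CC[C@@H:1]2[CH2:4]1`. The step drawn here, read from left to right, is a hetero-Diels-Alder reaction of a heterodiene with an alkene. The heterodiene is `[CH2:4]=[C:3](C)[C:7](C)=[O:5]`, a methyl ketone whose carbonyl carbon C7 is joined to the alkene carbon C3. Its four reacting atoms form a chain, O5, C7, C3, C4, with a double bond between O5 and C7, a single bond between C7 and C3, and a double bond between C3 and C4. The alkene is `[CH:6]1=[CH:1]CC1`, cyclobutene, a ring of four carbons whose double bond joins C6 and C1. At the saddle point these six atoms stand in one ring, running C4, C3, C7, O5, C6, C1 and back to C4, and the transition state has the exo shape.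

Two bonds form. C4-C1 is a new bond between the methylene end of the heterodiene and one alkene carbon, and it joins carbon to carbon. O5-C6 is a new bond between the carbonyl oxygen and the other alkene carbon, and it joins oxygen to carbon. No bond breaks outright. C4-C3 drops to a single bond, C7-O5 drops to a single bond, and C1-C6 drops to a single bond, while C3-C7 rises to a double bond.

The reacting atoms bear the following groups. C3 carries a methyl group, and C7 carries a second methyl group. C4 carries two hydrogens and no other group. C1 and C6 carry one hydrogen each. Next to each of them stands a ring methylene group of the cyclobutene, and these two methylene groups are bonded to each other. Of the six reacting atoms, then, two carry a methyl group and four carry none.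

The product is `C[C:3]1=[C:7](C)[O:5][C@@H:6]2CC[C@@H:1]2[CH2:4]1`, a cyclic enol ether. It holds a ring of six atoms, five of them carbon and one oxygen, with its double bond between C3 and C7. This ring shares the C1-C6 bond with the four-membered carbon ring of the starting alkene, and both methyl groups stay on the double bond.

At B3LYP-D3(BJ)/def2-SVP in the gas phase: electronic energies, counted from the complex of the two partners; a bond's progress is the share made of its change in Wiberg bond order between the path's two ends. The step has a barrier of 21.6 kcal/mol and a reaction energy of -28.8 kcal/mol. The saddle point in numbers: C4-C1 2.03 Å (bond order 0.46) and O5-C6 2.18 Å (bond order 0.27). 37%: so far, on the mean, the two forming bonds have come at the saddle point; over 165 steps of the class, computed alike, the median is 35%, and the middle eight tenths run from 28% to 42%: this step lies inside that span. These steps split at their median reaction energy, -29.0 kcal/mol: the more downhill half has its saddle points at a median of 30%, the other half at 39%: in this class the bonds have come less far at the saddle points of the more downhill steps; this step is of the less downhill half. Three classes, computed alike and ordered by their median reaction energies, each with that median and, behind it, the median of how far the bonds have come at its saddle points: an epoxidation of an alkene by a peracid (the Prilezhaev reaction), 120 steps: -52.6 kcal/mol, 28%; this step's class, 165 steps: -29.0 kcal/mol, 35%; an azide-tetrazole ring closure, 382 steps: +0.9 kcal/mol, 36%. Of every 100 steps of this step's class 63 have the bond in C4-C1's place further along at the saddle point, 0 the one in O5-C6's place, and in 37 the two are level or no call can be made; in this step C4-C1 is the further along. On a next step of this step's class allow for 7 points to either side of the class's median: eight of ten or more of its steps lie within that; less far the more downhill that next step is. At the more reliable ωB97M-V/def2-TZVP the median reaction energy for the azide-tetrazole ring closure would be about -5 kcal/mol in place of +0.9 kcal/mol, so over half of the steps counted for it are downhill, not uphill.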